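`C[C:3]#[N+:2][CH2-:6].C/[N:4]=[CH:9]/CC(F)(F)F`

What does one methyl group on C3 do to this ring closure? I start from the drawing of the methyl member: `C[C:3]#[N+:2][CH2-:6].C/[N:4]=[CH:9]/CC(F)(F)F>>C[C:3]1=[N:2][CH2:6][N:4](C)[C@@H:9]1CC(F)(F)F`. The hydrogen member has a hydrogen on C3 in its place: `[CH:3]#[N+:2][CH2-:6].C/[N:4]=[CH:9]/CC(F)(F)F>>C[N:4]1[CH2:6][N:2]=[CH:3][C@@H:9]1CC(F)(F)F`. Both start from the same imine partner, `C/[N:4]=[CH:9]/CC(F)(F)F`. I read off the atoms. C3 pairs with C9, and C6, the methylene end of the other partner, pairs with N4. Two bonds form, C3-C9 and C6-N4. C9-N4 drops to a single bond, and N2-C3 drops from a triple to a double bond. N2 stands between C3 and C6 and gains no new partner. The product holds a five-membered ring. The group I changed sits directly on C3, an atom that gains a bond.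

Three questions now. Does the barrier move at all? Which of the two new bonds differs between the members? Does the charge on C3 differ? I take the energy to begin with, and I fix its terms: barriers are counted from the separated molecules; unless something else is named they are given in electronic energy, in the gas phase, at ωB97M-V/def2-TZVP//B3LYP-D3(BJ)/def2-SVP. For the change itself, going from the hydrogen member to the methyl member lowers the barrier in electronic energy above the separated molecules at ωB97M-V/def2-TZVP//B3LYP-D3(BJ)/def2-SVP in the gas phase by 1.1 kcal/mol, from 6.3 kcal/mol to 5.2 kcal/mol.

Now the saddle points, one member at a time. I need one more convention: by bond order is meant the Wiberg bond order in the IAO basis, by charge the IAO charge, at B3LYP-D3(BJ)/def2-SVP. The new group stands on C3. The bond to ask about next is C3-C9. The optimised structure has lengths of 2.32 Å for C3-C9 and 2.32 Å for C6-N4 at the transition state of the hydrogen member. For this member, C3-C9 and C6-N4 are about equally far along at the transition state of the hydrogen member. I turn to the other member, which shows lengths of 2.31 Å for C3-C9 and 2.38 Å for C6-N4 at the transition state of the methyl member. Side by side, the two members are about the same in the C3-C9 distance, the charge on C6, the charge on C9 and the charge on N4, all at the transition state.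

That leaves the other new bond, C6-N4. I compare it directly: C6-N4 at the transition state of the hydrogen member, 2.32 Å, is shorter than that bond at the transition state of the methyl member, 2.38 Å. Where on the path do these saddle points sit? The transition state is early in both members.

Back to the atom that carries the change. The charge on C3 at the transition state of the methyl member, 0.03 e, is more positive than that at the transition state of the hydrogen member, -0.13 e.

Where does the step end? I look at the closed rings: the reaction energy in electronic energy between the separate, relaxed molecules of the two sides at ωB97M-V/def2-TZVP//B3LYP-D3(BJ)/def2-SVP in the gas phase for the hydrogen member, -66.0 kcal/mol, is higher than that for the methyl member, -67.8 kcal/mol. One last look at the barrier. The barrier in electronic energy above the separated molecules at B3LYP-D3(BJ)/def2-SVP in the gas phase for the hydrogen member, 3.5 kcal/mol, and that for the methyl member, 2.8 kcal/mol, are about the same.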